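`N#Cc1ccc(-[n:4]2[n:6][n:3][c:1](-c3ccccc3)[n:7]2)cc1`

A phenyl ring sits on C1 and a para-cyanophenyl group on N4, so both substituents stand directly on atoms of the reacting ring. The reactant's ring has five members, four of them nitrogen. The reaction as drawn is `N#Cc1ccc(-[n:4]2[n:6][n:3][c:1](-c3ccccc3)[n:7]2)cc1>>N#Cc1ccc([N-:4][N+:7]#[C:1]c2ccccc2)cc1.[N:6]#[N:3]`. The step drawn here, read from left to right, is a loss of dinitrogen from a 2,5-disubstituted tetrazole to a nitrile imine. Two ring bonds break, C1-N3 and N4-N6, and N3 and N6 leave as dinitrogen. C1, N7 and N4 remain as a chain in the product, drawn with a negative formal charge on N4 and a positive one on N7.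

From the structures one would expect the phenyl ring on C1 to conjugate with the forming carbon-nitrogen triple bond and to spread the positive end of the dipole, which should lower the barrier. The forecaster reasoned that the para-cyanophenyl group on N4 would take up the negative charge growing there and that the barrier should fall somewhat. Opening the ring at two bonds in one step should still be costly, and the forecaster concluded that this cost would outweigh both effects. The forecaster reasoned that the gain from dinitrogen should be outweighed by the lost stabilization of the ring and by the charge-separated dipole. The fragmentation should therefore be uphill, and the cyano group should trim that only slightly.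

Energies come next, under one convention. Here, the level is ωB97M-V/def2-TZVP//B3LYP-D3(BJ)/def2-SVP in the gas phase and the energies are given in electronic energy, unless something else is named; a barrier is counted from the reactant at its lowest located minimum. How high does the saddle point lie? The calculation finds a 44.7 kcal/mol barrier in electronic energy above the reactant at its lowest located minimum at ωB97M-V/def2-TZVP//B3LYP-D3(BJ)/def2-SVP in the gas phase. On that question, the blind forecast of 39.0 kcal/mol for the barrier in electronic energy above the reactant at its lowest located minimum at ωB97M-V/def2-TZVP//B3LYP-D3(BJ)/def2-SVP in the gas phase was 5.7 kcal/mol too low. A second starting point of the count gives a 44.7 kcal/mol barrier in electronic energy above the minimum at the reactant end of the path at ωB97M-V/def2-TZVP//B3LYP-D3(BJ)/def2-SVP in the gas phase.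

The level of theory is the next thing to vary. Keeping the structures of the saddle point and of the minima on both sides as B3LYP-D3(BJ)/def2-SVP gave them, the barrier in electronic energy above the reactant at its lowest located minimum in the gas phase is 36.3 kcal/mol at B3LYP-D3(BJ)/def2-SVP, 32.7 kcal/mol at B3LYP-D3(BJ)/def2-TZVP, 45.4 kcal/mol at M06-2X/6-31G(d), 47.8 kcal/mol at ωB97X-D/def2-SVP and 44.7 kcal/mol at ωB97M-V/def2-TZVP. Each shift is taken against the level that gave the geometries. With the functional kept, going from B3LYP-D3(BJ)/def2-SVP to B3LYP-D3(BJ)/def2-TZVP//B3LYP-D3(BJ)/def2-SVP, in electronic energy in the gas phase, lowers the barrier, counted from the reactant at its lowest located minimum, by 3.6 kcal/mol. With the basis set kept, going from B3LYP-D3(BJ)/def2-SVP to ωB97X-D/def2-SVP//B3LYP-D3(BJ)/def2-SVP, in electronic energy in the gas phase, raises the barrier, counted from the reactant at its lowest located minimum, by 11.5 kcal/mol. With both changed, going from B3LYP-D3(BJ)/def2-SVP to M06-2X/6-31G(d)//B3LYP-D3(BJ)/def2-SVP, in electronic energy in the gas phase, raises the barrier, counted from the reactant at its lowest located minimum, by 9.1 kcal/mol.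

The last question is where the step leads. The step has a reaction energy of 17.4 kcal/mol in electronic energy between the minima at the two ends of the path at ωB97M-V/def2-TZVP//B3LYP-D3(BJ)/def2-SVP in the gas phase. The geometry's own level gives a reaction energy of 15.1 kcal/mol in electronic energy between the minima at the two ends of the path at B3LYP-D3(BJ)/def2-SVP in the gas phase. The calculation also yields a reaction energy of 19.4 kcal/mol in electronic energy between the separate, relaxed molecules of the two sides at ωB97M-V/def2-TZVP//B3LYP-D3(BJ)/def2-SVP in the gas phase. The blind forecast of 23.0 kcal/mol for the reaction energy in electronic energy between the separate, relaxed molecules of the two sides at ωB97M-V/def2-TZVP//B3LYP-D3(BJ)/def2-SVP in the gas phase was 3.6 kcal/mol too high.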